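I take the drawing as it stands: `CC(C)(C)[C:6]#[CH:2].C[S:5][OH:7]>>CC(C)(C)[C:6](=[CH2:2])[S@:5](C)=[O:7]`. C2-H7 forms. C6-S5 forms. O7-H7 breaks. That makes two new bonds and one lost, and H7 has to travel from O7 to C2. The step drawn here, read from left to right, is a syn addition of a sulfenic acid to an alkyne over five centres, giving the vinyl sulfoxide. Partner A is `[CH:2]#[C:6]C(C)(C)C`, which bears C2 and C6, and partner B is `C[S:5][OH:7]`, which bears H7, S5 and O7.

Now the neighbours. C6 carries the tert-butyl group. C2 is the terminal carbon and carries one hydrogen. S5 carries a methyl group besides O7. C2-C6 is drawn triple on the left and double on the right, and S5-O7 goes from single to double. I write down what I need to know. How far has each bond come at the saddle point? Do the two bonds to H7 change as one motion? Which partner gives up charge? How high is the climb, and where does the step end?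

I go to the saddle point. The optimised structure has 1.43 Å for C2-H7 and 2.42 Å for C6-S5 and 1.17 Å for O7-H7 at the transition state. The starting molecule has O7-H7 measuring 0.98 Å at the reactant end of the path, and the finished one has C2-H7 measuring 1.10 Å at the product end of the path and C6-S5 measuring 1.85 Å. I turn to the bonding itself. Bond orders are Wiberg bond orders in the IAO basis and charges are IAO charges, at B3LYP-D3(BJ)/def2-SVP. The carbon pair of partner A shows C2-C6 with a bond order of 2.36 at the transition state. C2-H7 has covered 39% of the way to its product bond order, and C6-S5 has covered 44% of the way to its product bond order. O7-H7 has covered 39% of the way to its product bond order. For the migrating hydrogen, along the path O7-H7 and C2-H7 change together. The three forming and breaking bonds have made 41% of their change in bond order on average at the transition state, and the saddle point is central. Along the path the bonds change in one stage.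

Which way does charge move? In the calculation, partner B has given up 0.14 e of charge at the transition state, and partner A has taken up 0.14 e of charge at the transition state.

Now the climb. The level is PBE0-D3(BJ)/def2-SVP//B3LYP-D3(BJ)/def2-SVP in the gas phase, the energies are given in electronic energy and a barrier is counted from the separated molecules, unless something else is named. The computed step asks for a barrier of 4.5 kcal/mol at PBE0-D3(BJ)/def2-SVP//B3LYP-D3(BJ)/def2-SVP in the gas phase, in electronic energy, above the separated molecules. What does bending the two partners cost, and what comes back from their contact? The 20.7 kcal/mol of electronic energy to distort partner A, the 19.2 kcal/mol of electronic energy to distort partner B and the electronic interaction energy of -33.1 kcal/mol between them add up to the barrier of 6.8 kcal/mol in electronic energy above the separated molecules at B3LYP-D3(BJ)/def2-SVP in the gas phase. Where does the step end? I land at a reaction energy of -28.7 kcal/mol at PBE0-D3(BJ)/def2-SVP//B3LYP-D3(BJ)/def2-SVP in the gas phase, in electronic energy, between the separate, relaxed molecules of the two sides.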